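The forecaster could see two drawn molecules, the product, the list of bonds that change, the endo shape of the approach and the method to be used; no energy, length or bond order was available to it. To name the molecules, partner A is `[CH2:2]=[CH:5][C:9](=[CH2:3])Br`, which bears C2, C3, C5 and C9, and partner B is `[O:6]=[CH:8]C1CC1`, which bears O6 and C8. In partner A the bromine stands on C9, which is joined to the methylene end C3 by a double bond and to C5 by a single bond, and C5 carries the second methylene end, C2. In partner B the aldehyde carbon C8 bears the cyclopropyl ring and the oxygen O6. The product `Br[C:9]1=[CH:5][CH2:2][O:6][C@@H:8](C2CC2)[CH2:3]1` contains a ring of six atoms. To reach it, C3-C8 forms and C2-O6 forms. Within the former diene C3-C9 drops to a single bond, C5-C2 drops to a single bond, and C9-C5 rises to a double bond. The carbonyl bond C8-O6 drops to a single bond.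

The forecaster reasoned that the aldehyde carries nothing that would polarise its carbonyl group strongly, and that no acid would be present to help. It reasoned that the bromine would perturb the diene only mildly, so that the two molecules should be poorly matched electronically. The forecaster expected the climb to exceed that of an all-carbon cycloaddition of the same type, and it expected the loss of free motion on joining two molecules to add a further penalty in free energy. For the geometry, the forecaster argued that the carbonyl carbon should be the electrophilic end and should overlap best with the terminal carbon of the diene. The oxygen was thought to be less willing to bond. The forecaster assumed that the neighbouring bromine-bearing carbon could support developing charge at C3. The carbon-carbon contact was expected to be the tighter one, and the carbon-oxygen contact was expected to remain clearly longer. With one bond advanced and the other still open, the forecaster judged that the saddle point should lie in the middle of the path.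

The geometry comes before the energies. The optimised saddle point, whose reacting atoms form a ring of six atoms, has C3-C8 at 2.05 Å at the transition state. The forecast of 2.02 Å for C3-C8 is 0.03 Å shorter than the calculated value and counts as a hit. The second contact of that structure is C2-O6 at 2.00 Å. For this carbon-oxygen distance, the forecast of 2.55 Å for C2-O6 is 0.55 Å longer than the calculated value. The next question is how far the bonding has come, and for it the charges are IAO charges and the bond orders are of Wiberg's kind, in the IAO basis, at B3LYP-D3(BJ)/def2-SVP. In the calculation C3-C8 has made 47% of its change in bond order at the transition state, and C2-O6 has made 38% of its change in bond order. On average the two forming bonds stand at 43% of their change in bond order. On the place of the saddle point along the path, the blind forecast that the transition state would be central holds: the saddle point is central. The height of the climb remains, and here energies are given in free energy (low modes after Grimme, 1 M) at ωB97M-V/def2-TZVP//B3LYP-D3(BJ)/def2-SVP in the gas phase, unless something else is named, and a barrier is counted from the separated molecules. A split of the electronic climb into its parts is available: the 27.4 kcal/mol of electronic energy to distort partner A, the 15.4 kcal/mol of electronic energy to distort partner B and the electronic interaction energy of -20.5 kcal/mol between them add up to the barrier of 22.3 kcal/mol in electronic energy above the separated molecules at B3LYP-D3(BJ)/def2-SVP in the gas phase. The single-point energy with thermal terms leads to a barrier in free energy (low modes after Grimme, 1 M) above the separated molecules at ωB97M-V/def2-TZVP//B3LYP-D3(BJ)/def2-SVP in the gas phase that comes to 40.8 kcal/mol. Against this number, the blind forecast of 33.0 kcal/mol for the barrier in free energy (low modes after Grimme, 1 M) above the separated molecules at ωB97M-V/def2-TZVP//B3LYP-D3(BJ)/def2-SVP in the gas phase lies 7.8 kcal/mol under the calculated value.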